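`[H]/N=[C:5](/N)[CH:1](C)[O:4][C:2](C)=O`

The ring of atoms in which the bonds change has four members at the saddle point, C1, O4, C2 and C5, and the reaction as drawn is `[H]/N=[C:5](/N)[CH:1](C)[O:4][C:2](C)=O>>C[CH:1]=[O:4].[H]/N=[C:5](/N)[C:2](C)=O`. In this step a carbon-carbon bond forms, a carbon-carbon bond breaks, a carbon-oxygen bond breaks and a carbon-oxygen single bond becomes a double bond; the steps of its class, steps that start from one molecule, taken from two public data sets and computed anew, all share this pattern of bonds between the same elements. The sorting looks at the changing bonds and at which of them share an atom, at nothing beyond in the molecule; the members hold up to 10 non-hydrogen atoms. The reactant, `[H]/N=[C:5](/N)[CH:1](C)[O:4][C:2](C)=O`, is one open-chain ester. C1 carries a hydrogen, a methyl group, O4 and C5. C5 is the carbon of an amidine: it bears an amino group and a doubly bonded nitrogen with its hydrogen, and its remaining bond runs to C1. C2 is the carbonyl carbon of the acetyl group: it bears a methyl group and a doubly bonded oxygen, and its remaining bond runs to O4. O4 is the ester oxygen, bonded to both C1 and C2. In the step, C1-C5 breaks and C2-O4 breaks. The new bond C2-C5 forms between the amidine carbon and the carbonyl carbon, and C1-O4 rises to a double bond. The products are two molecules: acetaldehyde, `C[CH:1]=[O:4]`, in which C1 now bears its hydrogen, its methyl group and a doubly bonded O4, and the second product, `[H]/N=C(/N)C(C)=O`, in which the acetyl group stands directly on the amidine carbon. The two barriers told here count from the minimum at the reactant end of the path; in this class one molecule passes through the saddle point; all at B3LYP-D3(BJ)/def2-SVP in the gas phase, the geometries and harmonic frequencies too. A barrier with zero-point energy is the electronic barrier plus the change in the energy that vibrations retain at absolute zero. This step's barrier: 82.0 kcal/mol in electronic energy, 79.3 kcal/mol with zero-point energy; the correction is -2.7 kcal/mol. -3.2 kcal/mol is the median correction over 101 of the class's steps, and -4.4 kcal/mol to -2.2 kcal/mol holds four in five of them; the step told here lies inside that range. The rule to carry over: electronic barrier less 3.2 kcal/mol gives the barrier with zero-point energy, within 1.2 kcal/mol for at least four in five counted steps. On this step the rule predicts 78.8 kcal/mol, the calculation finds 79.3 kcal/mol, 0.5 kcal/mol away, inside the margin.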